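`[F:1][C:4][F:7].C[C:8]#[CH:2]`

Two fluorine atoms, F1 and F7, sit on the carbene carbon C4 of difluorocarbene, `[F:1][C:4][F:7]`. In propyne, `C[C:8]#[CH:2]`, a methyl group sits on the alkyne carbon C8 and one hydrogen on the alkyne carbon C2. The reaction as drawn is `[F:1][C:4][F:7].C[C:8]#[CH:2]>>C[C:8]1=[CH:2][C@:4]1([F:1])[F:7]`. As drawn, from left to right, this step is an addition of a singlet carbene to an alkyne (a cyclopropene forms). Two bonds form, C4-C2 and C4-C8, and they join C4 to both ends of the triple bond C2-C8. That triple bond becomes a double bond in `C[C:8]1=[CH:2][C:4]1([F:1])[F:7]`. New in the product is a three-membered carbon ring of C2, C4 and C8 with the double bond inside it; C4 now bears F1, F7 and both ring carbons, C8 the methyl group and C2 its hydrogen. Measured from the separated molecules, the two barriers share one level, B3LYP-D3(BJ)/def2-SVP in the gas phase, which also gave geometries and harmonic frequencies; in this class two molecules meet at the saddle point. At absolute zero the vibrations still hold energy, the zero-point energy; its change up to the saddle point corrects the electronic barrier. For this step the calculation gives 6.3 kcal/mol in electronic energy and 7.3 kcal/mol with zero-point energy: its correction is +1.0 kcal/mol. 94 steps counted for the class: a median correction of +0.8 kcal/mol, four in five between +0.6 kcal/mol and +0.9 kcal/mol; this step's correction lies over that range. For a further step of the class: its electronic barrier plus 0.8 kcal/mol, margin 0.2 kcal/mol: enough in at least four of five counted steps. Here: 7.1 kcal/mol by the sum, 7.3 kcal/mol by the calculation: 0.2 kcal/mol apart, inside the margin; the margin is the longer of that range's two sides from the median, so a step beyond the end nearer the median can still lie inside it. B3LYP-D3(BJ)/def2-SVP puts this step's electronic barrier too low: on the same geometries ωB97M-V/def2-TZVP gives 13.5 kcal/mol.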